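Question: for the cycloaddition `F[C:4]([CH:7]=[CH2:5])=[CH2:8].C/[CH:9]=[CH:3]/[N+](=O)[O-]>>C[C@@H:9]1[CH2:5][CH:7]=[C:4](F)[CH2:8][C@H:3]1[N+](=O)[O-]`, what does the phrase "the barrier" stand for, and how does its value depend on the way it is quoted?

The bonds change within a ring of six atoms at the transition state: C5, C7, C4 and C8 of the fluorinated diene `[CH2:5]=[CH:7][C:4](=[CH2:8])F`, and C3 and C9 of the nitroalkene `C/[CH:9]=[CH:3]/[N+](=O)[O-]`. The shape of this transition state is exo. Two bonds form. C5-C9 forms between the unsubstituted methylene end of the diene and the carbon that bears the methyl group. C8-C3 forms between the methylene end next to the fluorine-bearing carbon and the carbon that bears the nitro group. Inside the diene, C7-C4 rises to a double bond, C5-C7 drops to a single bond, and C4-C8 drops to a single bond. In the nitroalkene, C9-C3 drops to a single bond. The product `C[C@@H]1CC=C(F)C[C@H]1[N+](=O)[O-]` is a cyclohexene that carries fluorine on its double bond, with the methyl and nitro groups on neighbouring ring carbons.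

How high does this one saddle point lie? Does the answer stay the same when the geometries are kept and the level is changed? What does a continuum solvent do to it?

A convention comes before any value: unless something else is named, an energy here is an electronic energy at ωB97M-V/def2-TZVP on geometries from B3LYP-D3(BJ)/def2-SVP in the gas phase, and a barrier is counted from the separated molecules. Under that convention the calculation gives a barrier in electronic energy above the separated molecules at ωB97M-V/def2-TZVP//B3LYP-D3(BJ)/def2-SVP in the gas phase that comes to 19.5 kcal/mol.

Now the level of theory. Side by side, with the saddle point and the minima on both sides kept as optimised at B3LYP-D3(BJ)/def2-SVP, the barrier in electronic energy above the separated molecules in the gas phase comes to 12.7 kcal/mol at B3LYP-D3(BJ)/def2-SVP, 16.6 kcal/mol at B3LYP-D3(BJ)/def2-TZVP, 10.9 kcal/mol at PBE0-D3(BJ)/def2-SVP, 20.2 kcal/mol at ωB97X-D/def2-TZVP and 19.5 kcal/mol at ωB97M-V/def2-TZVP. Each of these can also be set against the geometry's own level. With the functional kept and the basis changed, going from B3LYP-D3(BJ)/def2-SVP to B3LYP-D3(BJ)/def2-TZVP//B3LYP-D3(BJ)/def2-SVP, in electronic energy in the gas phase, raises the barrier, counted from the separated molecules, by 3.9 kcal/mol. With the basis kept and the functional changed, going from B3LYP-D3(BJ)/def2-SVP to PBE0-D3(BJ)/def2-SVP//B3LYP-D3(BJ)/def2-SVP, in electronic energy in the gas phase, lowers the barrier, counted from the separated molecules, by 1.8 kcal/mol. With both changed, going from B3LYP-D3(BJ)/def2-SVP to ωB97X-D/def2-TZVP//B3LYP-D3(BJ)/def2-SVP, in electronic energy in the gas phase, raises the barrier, counted from the separated molecules, by 7.5 kcal/mol.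

The medium comes at the end. For toluene, going from the gas phase to a conductor-like polarizable continuum model of toluene at B3LYP-D3(BJ)/def2-SVP, in electronic energy, moves the barrier, counted from the separated molecules, by 0.5 kcal/mol, which counts as about the same. For acetonitrile, going from the gas phase to a conductor-like polarizable continuum model of acetonitrile at B3LYP-D3(BJ)/def2-SVP, in electronic energy, moves the barrier, counted from the separated molecules, by 0.8 kcal/mol, which counts as about the same.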